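Bonds to make and break in `C[CH:5]([N:1](N)[N:7]=O)[CH3:9]>>C/[CH:5]=[N:1]\N.O=[N:7][CH3:9]`: C9-N7 forms, C5-C9 and N1-N7 break, and C5-N1 rises to a double bond. By its class are meant the steps of two public data sets, computed anew, that share its pattern of bonds formed, broken and changed in order between the same elements. The reactant `C[CH:5]([CH3:9])[N:1](N)[N:7]=O` is a small open-chain molecule built around N1, a nitrogen with three groups on single bonds. One is an isopropyl group, joined through its central carbon C5. One is an amino group, which carries two hydrogens and stays as it is throughout this step. The third is a nitroso group, joined through its nitrogen N7, which has a double bond to oxygen. C5 bears one hydrogen and two methyl groups: one methyl carbon is C9, and the other is unlabelled and keeps its bond to C5. The reacting atoms are C5, N1, N7 and C9, and in the reactant they form an open chain, with C9 and N7 unbonded. The methyl group of C9 has to change partners, from C5 to N7, with its three hydrogens in place, and N7 has to part from N1. At the saddle point these reacting atoms form a ring of four atoms. One molecule goes in and two come out: `C/[CH:5]=[N:1]\N`, the hydrazone of acetaldehyde, and `[CH3:9][N:7]=O`, nitrosomethane. New in the hydrazone is the C5-N1 double bond, with C5 now bearing one methyl group and its hydrogen and N1 bearing the amino group. New in nitrosomethane is the C9-N7 bond, with N7 now bearing a methyl group along with its double bond to oxygen. Electronic energies in the gas phase, barriers from the minimum at the reactant end of the path; both levels on geometries from B3LYP-D3(BJ)/def2-SVP. 81.6 kcal/mol at M06-2X/def2-TZVP, 81.5 kcal/mol at ωB97M-V/def2-TZVP: this step's barrier moves by -0.1 kcal/mol between the two. Of its class 48 steps are computed alike: for them that move has a median of -1.0 kcal/mol, and eight of ten lie between -1.9 kcal/mol and 0.0 kcal/mol: this step lies inside that span. Add the class's median to a barrier at M06-2X/def2-TZVP: in eight of ten or more of these steps the sum lay within 1.0 kcal/mol of the barrier at ωB97M-V/def2-TZVP; on a next step of the class allow for as much. For this step too the sum came within the allowance: 80.6 kcal/mol, 0.9 kcal/mol from its barrier at ωB97M-V/def2-TZVP; without the median added the miss is 0.1 kcal/mol; this step is one of the 48 steps counted.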